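The reactant `C[CH2:2][NH:9][CH2:1][CH:4](C)O` is a secondary amine. Nitrogen N9 carries one hydrogen and two carbon substituents. One substituent is an ethyl group, attached through C2, and H2 is one of the hydrogens on C2. The other substituent begins with the methylene carbon C1, which is joined to C4. The carbon C4 bears a hydroxyl group, a methyl group and one hydrogen of its own. With labels the reactant reads `C[CH2:2][NH:9][CH2:1][CH:4](C)O`. The products are the nitrogen fragment `[CH2-:1]/[NH+:9]=[CH:2]\C`, drawn with a positive formal charge on N9 and a negative one on C1, and ethanol, `CCO`.

Comparing the two sides shows what must happen. The bond C4-C1 breaks and the bond C2-H2 breaks. The bond C4-H2 forms, which places the migrating hydrogen on the carbon that bears the hydroxyl group. The bond C2-N9 rises to a double bond. The atoms C2, N9, C1, C4 and H2 make up a ring of five atoms at the transition state.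

From the structures alone, the forecaster reasoned that the cost of the step would lie in its product. It reasoned that a charge-separated fragment made from a saturated amine would have nothing outside itself to stabilise it. The forecaster judged that C4 should be a poor acceptor for the hydrogen, since its oxygen belongs to a hydroxyl group and to no carbonyl group. The forecaster concluded that the step should be strongly uphill and should carry a barrier to suit. Because of that uphill course, the transition state was expected to lie late and to look like the products. The forecaster argued that the lone pair on N9 could support positive charge at C2 as soon as H2 began to leave, so that C2-H2 should change before C4-H2. With no intermediate in view, the path was expected to run in one stage.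

Two conventions come before the numbers. For the energies, what follows is electronic energy at B3LYP-D3(BJ)/def2-SVP in the gas phase wherever nothing else is named, with each barrier counted from the minimum at the reactant end of the path. For the bonds, the charges are IAO charges and the bond orders are of Wiberg's kind, in the IAO basis.

The place to look in the middle of the path is the five-atom ring, with the carbon-carbon distance on one side and H2 between its two carbons on the other: at 50% of the stretch of the path in which the bonds change the electronic energy at B3LYP-D3(BJ)/def2-SVP in the gas phase is 73.3 kcal/mol above the minimum at the reactant end of the path, with C4-H2 at 2.03 Å (bond order 0.08), C4-C1 at 2.52 Å (0.56), C2-H2 at 1.12 Å (0.86). The question that comes next is where the top of the profile stands. In the calculation, the transition state comes at 72% of the stretch of the path in which the bonds change. There the computed profile has a barrier of 80.3 kcal/mol in electronic energy above the minimum at the reactant end of the path at B3LYP-D3(BJ)/def2-SVP in the gas phase. A single-point energy on the same geometry gives a barrier of 88.9 kcal/mol in electronic energy above the minimum at the reactant end of the path at ωB97M-V/def2-TZVP//B3LYP-D3(BJ)/def2-SVP in the gas phase. On the height, the blind forecast of 65.0 kcal/mol for the barrier in electronic energy above the minimum at the reactant end of the path at B3LYP-D3(BJ)/def2-SVP in the gas phase came out 15.3 kcal/mol too low. As to the location of the saddle point, the blind forecast that the transition state would be late does not hold: judged by how far the bond changes have come, the transition state is central.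

How do the two bonds to H2 share the transfer? The forecast that C2-H2 would change before C4-H2 along the path does not hold: along the path C4-H2 and C2-H2 change together. What remains is to see where H2 stands and how the two fragments are separated near the product end: at 99% of the stretch of the path in which the bonds change the electronic energy at B3LYP-D3(BJ)/def2-SVP in the gas phase is 56.2 kcal/mol above the minimum at the reactant end of the path, with C4-H2 at 1.10 Å (bond order 0.87), C4-C1 at 2.82 Å (0.03), C2-H2 at 1.88 Å (0.06). The blind forecast that the path would run in one stage holds: the path runs in one stage.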